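Bonds to sort out in `c1coc([C:4](c2ncco2)=[CH:2][CH2:5][N:6]=[N+:7]=[N-:1])n1>>c1coc([C:4](c2ncco2)([N:1]=[N+:7]=[N-:6])[CH:2]=[CH2:5])n1`: N1-C4 has to form and N6-C5 has to break. As drawn, from left to right, this step is a [3,3]-sigmatropic shift of an allylic azide (Winstein rearrangement).

Reactant, as drawn: three carbons in a row, C5, C2 and C4. C5 is a methylene carbon and holds the azide through N6. The azide runs N6, N7, N1, with a formal positive charge on the central N7 and a formal negative charge on the terminal N1. C2 carries one hydrogen and is joined to C5 by a single bond and to C4 by a double bond. C4 has no hydrogen. It carries two identical oxazole rings, each attached through the ring carbon that lies between its oxygen and its nitrogen.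

Product, as drawn: the azide is attached to C4 through N1, and N6 is now the terminal nitrogen, with the formal negative charge. C2-C4 drops to a single bond, and C5-C2 rises to a double bond. C4 now has four substituents: the two oxazole rings, the azide and C2. C2 and C5 make up a vinyl group, with C5 as its terminal methylene carbon. Reactant and product are isomers, and the azide ends up on the carbon that bears the two rings.

Barriers are told in electronic energy, at B3LYP-D3(BJ)/def2-SVP; every structure stays as optimised in the gas phase; a solvent model changes the energy alone; each barrier stands above the reactant at its lowest located minimum. This step's barrier stands at 27.2 kcal/mol in the gas phase and at 26.2 kcal/mol in a conductor-like polarizable continuum model of acetonitrile: a change of -1.0 kcal/mol. In the class as counted, 140 steps, the median shift of the barrier is -1.7 kcal/mol; eight of ten lie between -2.6 kcal/mol and -0.7 kcal/mol; this step belongs to those counted and lies within that span. If a further step of this class is in question, the barrier in the conductor-like model of acetonitrile is estimated as the one in the gas phase less 1.7 kcal/mol, plus or minus 1.0 kcal/mol, the span's greatest distance from the median; no error of a continuum model is in that margin, only the spread of the shift; with 1.0 kcal/mol of margin on 1.7 kcal/mol, eight cases of ten share the sign of the shift, while its size runs from -2.6 kcal/mol to -0.7 kcal/mol. Carried out on this step, the rule gives 27.2 kcal/mol less 1.7 kcal/mol, that is 25.5 kcal/mol; computed in the conductor-like model of acetonitrile, the barrier is 26.2 kcal/mol; the two lie 0.7 kcal/mol apart, inside the margin; without the 1.7 kcal/mol of the rule the gap is 1.0 kcal/mol.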